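Student: How high is the barrier of this step, and which number should I quote when several are on offer?

Tutor: Start with the drawing: `C[C:3]#[N+:7][CH2-:9].COC[C:6]#[C:2]C>>COC[C:6]1=[C:2](C)[CH2:9][N:7]=[C:3]1C`. In the first molecule, C3 carries a methyl group and is bonded to N7, which bears a positive charge. N7 is bonded to the methylene end C9, which bears a negative charge. In the alkyne, C2 carries a methyl group and C6 carries the methoxymethyl group. C3-C6 forms and C9-C2 forms. The triple bonds C6-C2 and C3-N7 each drop to a double bond. The product holds a five-membered ring.

The step drawn here, read from left to right, is a 1,3-dipolar cycloaddition of a nitrile ylide to an alkyne.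

Now take a blind forecast made from these structures alone. The forecaster reasoned that the dipole was already bent and cheap to distort. It argued that alkyl groups on the alkyne would leave its empty orbital unlowered. It expected a further cost from bending the alkyne at both ends. The forecaster concluded that the barrier should lie somewhat above that of an activated partner. The forecaster reasoned that two sigma bonds in place of two pi bonds should make the reaction strongly exothermic. It thought that quenching the charge separation of the ylide should add to the gain.

So to the numbers: here the level is ωB97M-V/def2-TZVP//B3LYP-D3(BJ)/def2-SVP in the gas phase, energies are told in electronic energy and a barrier is measured from the separated molecules, save where something else is named. The calculation gives a barrier of 8.0 kcal/mol at ωB97M-V/def2-TZVP//B3LYP-D3(BJ)/def2-SVP in the gas phase, in electronic energy, above the separated molecules. The blind forecast of 13.0 kcal/mol for the barrier in electronic energy above the separated molecules at ωB97M-V/def2-TZVP//B3LYP-D3(BJ)/def2-SVP in the gas phase lies 5.0 kcal/mol over the calculated value.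

The separated molecules are one place to begin the count. A second starting point is the complex, where the calculation finds a barrier of 12.3 kcal/mol at ωB97M-V/def2-TZVP//B3LYP-D3(BJ)/def2-SVP in the gas phase, in electronic energy, above the complex of the two partners. Counted from the complex of the two partners the barrier in electronic energy at B3LYP-D3(BJ)/def2-SVP in the gas phase is 6.7 kcal/mol higher than counted from the separated molecules. Keep basis-set superposition in mind: with a double-zeta basis, partners that sit close use each other's basis functions, so the complex and the saddle point both come out a few kcal/mol too low relative to the separated molecules.

Next, keep the structures and change the method. Keeping the structures of the saddle point and of the minima on both sides as B3LYP-D3(BJ)/def2-SVP gave them, the barrier in electronic energy above the separated molecules in the gas phase is 4.5 kcal/mol at B3LYP-D3(BJ)/def2-SVP, 3.7 kcal/mol at PBE0-D3(BJ)/def2-SVP, 8.5 kcal/mol at ωB97X-D/6-311+G(d,p) and 8.0 kcal/mol at ωB97M-V/def2-TZVP. Take the two shifts in turn. In electronic energy in the gas phase, the change from B3LYP-D3(BJ)/def2-SVP to PBE0-D3(BJ)/def2-SVP//B3LYP-D3(BJ)/def2-SVP moves the barrier, counted from the separated molecules, by 0.8 kcal/mol: the two values count as about the same. In electronic energy in the gas phase, the change from B3LYP-D3(BJ)/def2-SVP to ωB97X-D/6-311+G(d,p)//B3LYP-D3(BJ)/def2-SVP raises the barrier, counted from the separated molecules, by 4.0 kcal/mol.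

Where does the step lead? The two sides show a -97.0 kcal/mol reaction energy at ωB97M-V/def2-TZVP//B3LYP-D3(BJ)/def2-SVP in the gas phase, in electronic energy, between the separate, relaxed molecules of the two sides. The blind forecast of -70.0 kcal/mol for the reaction energy in electronic energy between the separate, relaxed molecules of the two sides at ωB97M-V/def2-TZVP//B3LYP-D3(BJ)/def2-SVP in the gas phase lies 27.0 kcal/mol over the calculated value. The path itself shows a -92.7 kcal/mol reaction energy at ωB97M-V/def2-TZVP//B3LYP-D3(BJ)/def2-SVP in the gas phase, in electronic energy, between the minima at the two ends of the path. The same path also shows a -86.7 kcal/mol reaction energy at B3LYP-D3(BJ)/def2-SVP in the gas phase, in electronic energy, between the minima at the two ends of the path.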